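The difluoromethyl member: `FC(F)[C:2]1=[C:9](Cl)[C:7](=[O:8])[C:10](=[O:4])[O:1]1>>[O+:4]#[C-:10].FC(F)[C:2](=[O:1])[C:9](Cl)=[C:7]=[O:8]`. The 4-acetylphenyl member: `CC(=O)c1ccc([C:2]2=[C:9](Cl)[C:7](=[O:8])[C:10](=[O:4])[O:1]2)cc1>>CC(=O)c1ccc([C:2]([C:9](Cl)=[C:7]=[O:8])=[O:1])cc1.[C-:10]#[O+:4]`. One class holds both reactions shown: taken from left to right as drawn, either one is a loss of carbon monoxide from a furan-2,3-dione to an alpha-oxoketene.

One change separates the two structures: the group on C2 is a difluoromethyl group in the difluoromethyl member and a 4-acetylphenyl group in the 4-acetylphenyl member. Left-hand side of each reaction: one molecule, a five-membered ring. Going round it: O1, C2, C9, C7, C10, back to O1. Chlorine sits on C9, O8 is the carbonyl oxygen on C7, O4 the carbonyl oxygen on C10, and C9-C2 is the ring's double bond. Right-hand side of each: two molecules. One is carbon monoxide, made of C10 and O4. The other is an open chain: C2 is now a ketone carbon bearing O1 and joined to C9, and C9, C7 and O8 make up the ketene end. O1-C10 and C10-C7 break, and no new pair of atoms becomes bonded. O1-C2 rises to a double bond, C7-C9 rises to a double bond, C10-O4 rises to a triple bond, and C9-C2 drops to a single bond. The changed group sits on C2 on both sides, directly on an atom whose bonds change: a ring carbon on the left, the ketone carbon on the right. In the difluoromethyl member, the carbon bonded to C2 carries the two fluorines. In the 4-acetylphenyl member, an aryl carbon is bonded to C2, and the acetyl group stands para to it.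

Reaction energies are ranked with their signs, the more negative being the lower, and not ranked at 1.0 kcal/mol or less apart; the level B3LYP-D3(BJ)/def2-SVP and electronic energy are common to the four reaction energies; right-hand side less left-hand side, taken between the separate, relaxed molecules of the two sides: that is either member's reaction energy; the four numbers rest on the structures optimised in the gas phase. The reaction energies in the gas phase are 20.9 kcal/mol (the difluoromethyl member) and 28.8 kcal/mol (the 4-acetylphenyl member), so that the difluoromethyl member lies 7.9 kcal/mol lower. For the reaction energy in a conductor-like polarizable continuum model of toluene the calculation returns 21.6 kcal/mol for the difluoromethyl member and 29.8 kcal/mol for the 4-acetylphenyl member: a difference of 8.2 kcal/mol, and the difluoromethyl member lies lower. The difference, the 4-acetylphenyl member's reaction energy less the difluoromethyl member's, is what a formal exchange would cost or give: the 4-acetylphenyl member's reaction forwards together with the difluoromethyl member's backwards. From the gas phase to the conductor-like model of toluene, +0.7 kcal/mol is the shift of the difluoromethyl member's reaction energy and +1.0 kcal/mol that of the 4-acetylphenyl member's; the difference reads +7.9 kcal/mol in the gas phase and +8.2 kcal/mol in the conductor-like model of toluene and so changes by 0.3 kcal/mol. From 235 reactions of this class 341 pairs were formed and counted: signs aside, the median is 0.9 kcal/mol for a reaction energy's shift and 0.2 kcal/mol for a difference's change, and 0.5 kcal/mol bounds the change in eight pairs out of ten; for the 196 pairs that can be ranked in the gas phase, the ranking in the conductor-like model of toluene is the same in 190, reversed in none and too close to call in 6; this pair was itself counted. For a pair of the class that was not counted, take the difference as it stands in the gas phase and use that value in the conductor-like model of toluene: eight pairs out of ten stay within 0.5 kcal/mol; in 190 of the 196 ranked pairs the lower member stays the same; the 0.2 kcal/mol of a difference compares with 0.9 kcal/mol for a reaction energy on its own: at least double; the accuracy of the continuum model is not what these counts test. This pair's own difference changes by 0.3 kcal/mol between the two settings, within the rule's 0.5 kcal/mol; the ranking is the same both times: the difluoromethyl member lies lower in the gas phase and in the conductor-like model of toluene.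

How often such an estimate holds was counted on some computed cases of the class; for further cases it may hold less often.

On the same geometries the more reliable ωB97M-V/def2-TZVP gives gas-phase reaction energies of +14.2 kcal/mol for the difluoromethyl member and +20.1 kcal/mol for the 4-acetylphenyl member.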